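What sits at the reacting atoms, before any energy is asked for? The drawing is `C/[CH:4]=[CH:6]\CO.Fc1cc(F)cc([C:1](=[O:9])[O:2][OH:8])c1>>C[C@H:4]1[C@@H:6](CO)[O:8]1.Fc1cc(F)cc([C:1]([OH:9])=[O:2])c1`. C4 carries a methyl group and C6 a hydroxymethyl group, and the two carbons share a double bond. In the other molecule O8 bears H8 and is joined to O2. O2 is joined to C1, and C1 also carries the carbonyl oxygen O9 and a benzene ring with two fluorine atoms.

As drawn, from left to right, this step is an epoxidation of an alkene by a peracid (the Prilezhaev reaction).

What has to change? C4-O8, C6-O8 and H8-O9 form, and O8-H8 and O8-O2 break. C4-C6 drops to a single bond, O2-C1 rises to a double bond and C1-O9 drops to a single bond.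

What height should one be prepared for? The forecaster reasoned that the methyl and hydroxymethyl groups would make the alkene a good nucleophile toward O8. It reasoned that the two fluorine atoms would weaken the O8-O2 bond and make O8 more electrophilic. The forecaster thought the hydroxyl group might assist as well. The forecaster concluded that the fluorine atoms should lower the barrier against an unsubstituted aromatic peracid. The forecaster reasoned that breaking the weak oxygen-oxygen bond and the carbon-carbon pi bond would be repaid by two strong carbon-oxygen bonds. It expected the epoxide ring to take some of that back and the step to end downhill.

Which height, though, and measured from where? Here the level is ωB97M-V/def2-TZVP//B3LYP-D3(BJ)/def2-SVP in the gas phase, energies are told in electronic energy and a barrier is measured from the separated molecules, save where something else is named. The calculation finds a barrier of 15.4 kcal/mol in electronic energy above the separated molecules at ωB97M-V/def2-TZVP//B3LYP-D3(BJ)/def2-SVP in the gas phase. The blind forecast of 14.0 kcal/mol for the barrier in electronic energy above the separated molecules at ωB97M-V/def2-TZVP//B3LYP-D3(BJ)/def2-SVP in the gas phase was 1.4 kcal/mol too low, which counts as a hit.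

And from the complex that the two molecules form, how high is the climb? From that minimum the count comes to a barrier of 22.9 kcal/mol in electronic energy above the complex of the two partners at ωB97M-V/def2-TZVP//B3LYP-D3(BJ)/def2-SVP in the gas phase. How far apart do the two zeros lie on the level of the geometries themselves? Counted from the complex of the two partners the barrier in electronic energy at B3LYP-D3(BJ)/def2-SVP in the gas phase is 11.2 kcal/mol higher than counted from the separated molecules. One caution: in a basis of this size each partner borrows the other's basis functions once the two are close, which lowers the complex and the transition state by a few kcal/mol against the separated molecules (basis-set superposition).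

How much of the height depends on the method? Keep the geometries and ask. With the saddle point and the minima on both sides kept as optimised at B3LYP-D3(BJ)/def2-SVP, the barrier in electronic energy above the separated molecules in the gas phase comes to 2.7 kcal/mol at B3LYP-D3(BJ)/def2-SVP, 15.1 kcal/mol at M06-2X/6-31G(d), 19.3 kcal/mol at M06-2X/def2-TZVP, 12.7 kcal/mol at ωB97X-D/def2-SVP and 15.4 kcal/mol at ωB97M-V/def2-TZVP. Each move away from the level of the geometries has a size of its own. Going from B3LYP-D3(BJ)/def2-SVP to M06-2X/6-31G(d)//B3LYP-D3(BJ)/def2-SVP, in electronic energy in the gas phase, raises the barrier, counted from the separated molecules, by 12.4 kcal/mol. Going from B3LYP-D3(BJ)/def2-SVP to M06-2X/def2-TZVP//B3LYP-D3(BJ)/def2-SVP, in electronic energy in the gas phase, raises the barrier, counted from the separated molecules, by 16.6 kcal/mol. Going from B3LYP-D3(BJ)/def2-SVP to ωB97X-D/def2-SVP//B3LYP-D3(BJ)/def2-SVP, in electronic energy in the gas phase, raises the barrier, counted from the separated molecules, by 10.0 kcal/mol.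

Last, does a continuum medium around the molecules move the barrier? Going from the gas phase to a conductor-like polarizable continuum model of acetonitrile at B3LYP-D3(BJ)/def2-SVP, in electronic energy, raises the barrier, counted from the separated molecules, by 1.1 kcal/mol, and going from the gas phase to the SMD (solvation model based on density) continuum model of acetonitrile at B3LYP-D3(BJ)/def2-SVP, in electronic energy, raises the barrier, counted from the separated molecules, by 1.4 kcal/mol. Going from the gas phase to a conductor-like polarizable continuum model of toluene at B3LYP-D3(BJ)/def2-SVP, in electronic energy, moves the barrier, counted from the separated molecules, by 0.7 kcal/mol: the two values count as about the same, and going from the gas phase to the SMD (solvation model based on density) continuum model of toluene at B3LYP-D3(BJ)/def2-SVP, in electronic energy, moves the barrier, counted from the separated molecules, by 1.0 kcal/mol: the two values count as about the same.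

Where does the step lead? The step has a -55.9 kcal/mol reaction energy in electronic energy between the separate, relaxed molecules of the two sides at ωB97M-V/def2-TZVP//B3LYP-D3(BJ)/def2-SVP in the gas phase. The blind forecast of -61.0 kcal/mol for the reaction energy in electronic energy between the separate, relaxed molecules of the two sides at ωB97M-V/def2-TZVP//B3LYP-D3(BJ)/def2-SVP in the gas phase was 5.1 kcal/mol too low. The path spans a -57.5 kcal/mol reaction energy in electronic energy between the minima at the two ends of the path at ωB97M-V/def2-TZVP//B3LYP-D3(BJ)/def2-SVP in the gas phase. The calculation adds a -57.3 kcal/mol reaction energy in electronic energy between the minima at the two ends of the path at B3LYP-D3(BJ)/def2-SVP in the gas phase.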